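Notes to self on one step. What the forecaster could see: the structures, the bonds that change, the level, the medium and what was asked. What it could not see: any number of the calculation.

The reaction as drawn is `C/[CH:6]=[N+:8](/N)[CH2-:1].C[CH3:5]>>C[CH2:6][N:8](N)[CH2:1][CH2:5]C`. Here partner A is `[CH2-:1]/[N+:8](N)=[CH:6]\C`, which bears C1, C6 and N8, and partner B is `C[CH3:5]`, which bears H5 and C5. C1 carries the formal minus charge and N8 the formal plus. N8 sits between C1 and C6, holds the amino group and is double-bonded to C6, and C6 carries the methyl group. On the product side both formal charges are gone. Two bonds form, C1-C5 and C6-H5, and one breaks, C5-H5. The C6-N8 double bond drops to a single bond. The reacting atoms C1, N8, C6, H5 and C5 make a ring of five atoms at the transition state.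

The forecaster reasoned that partner B would be the hard part of this step. It thought the carbon-hydrogen bond there would be strong and nonpolar, with no lone pair or pi system to stabilise a developing charge. Attack of C1 on the saturated C5 with H5 departing should demand distortion at C5, and the cyclic array should give poor overlap. The forecaster expected the methyl on C6 and the amino group on N8 to give only modest electronic help. The forecaster concluded that this distortion would fix the height of the barrier, and it guessed a figure for the climb above the complex.

For the look of the saddle point, the forecaster expected a strongly exothermic step, because both formal charges would vanish and two strong new bonds would be made. That driving force should pull the bond making toward the reactant side, while the stretching of the strong bond to H5 should pull the geometry toward the centre. The forecaster concluded that the geometry would be central. It expected C1-C5 to be long and partly formed, with H5 roughly shared between C5 and C6, and it guessed a length for C1-C5 and one for C6-H5.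

What follows is electronic energy at M06-2X/def2-TZVP on geometries from B3LYP-D3(BJ)/def2-SVP in the gas phase wherever nothing else is named, with each barrier counted from the complex of the two partners. On the shape of the path, the path runs in one stage. The climb comes out as a barrier of 43.7 kcal/mol in electronic energy above the complex of the two partners at M06-2X/def2-TZVP//B3LYP-D3(BJ)/def2-SVP in the gas phase. The blind forecast of 42.0 kcal/mol for the barrier in electronic energy above the complex of the two partners at M06-2X/def2-TZVP//B3LYP-D3(BJ)/def2-SVP in the gas phase was 1.7 kcal/mol too low, which counts as a hit. The step as a whole comes with a -42.4 kcal/mol reaction energy in electronic energy between the minima at the two ends of the path at M06-2X/def2-TZVP//B3LYP-D3(BJ)/def2-SVP in the gas phase. For the frontier orbitals, the gap from the HOMO of partner B to the LUMO of partner A at B3LYP-D3(BJ)/def2-SVP, 9.3 eV, is larger than the gap from the HOMO of partner A to the LUMO of partner B at B3LYP-D3(BJ)/def2-SVP, 6.0 eV.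

Now the geometry of the saddle point. The new carbon-carbon contact stands as C1-C5 at 2.63 Å at the transition state, against C1-C5 at 1.54 Å at the product end of the path. The blind forecast of 2.25 Å for C1-C5 at the transition state was 0.38 Å too short. The hydrogen's new partner appears in the optimised structure as C6-H5 at 1.31 Å, against C6-H5 at 1.11 Å at the product end of the path. The blind forecast of 1.45 Å for C6-H5 at the transition state was 0.14 Å too long. The breaking bond comes out as C5-H5 at 1.51 Å, against C5-H5 at 1.10 Å at the reactant end of the path.

By bond order is meant the Wiberg bond order in the IAO basis, by charge the IAO charge, at B3LYP-D3(BJ)/def2-SVP. The saddle point carries C1-C5 with a bond order of 0.36 at the transition state, C6-H5 with a bond order of 0.56 and C5-H5 with a bond order of 0.40. The two bonds at N8 stand as C1-N8 with a bond order of 1.35 and C6-N8 with a bond order of 1.10. Turning to charges, the path starts with -0.43 e on C1 at the reactant end of the path and reaches -0.27 e on C1 at the transition state. The attacked carbon shows -0.37 e on C5 at the reactant end of the path and then -0.42 e on C5 at the transition state.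

How far has each bond come? C1-C5 has covered 36% of the way to its product bond order, and C6-H5 has covered 59% of the way to its product bond order. For the breaking bond, C5-H5 has covered 59% of the way to its product bond order. On average the three forming and breaking bonds stand at 51% of their change in bond order. The blind forecast that the transition state would be central holds: the saddle point is central.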